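Which bonds are new and which are gone when the two molecules drawn below combine into one ring? Read from the drawing `F[C:5](=[CH2:9])[CH:8]=[O:1].CCO[CH:6]=[CH2:2]>>CCO[C@H:6]1[O:1][CH:8]=[C:5](F)[CH2:9][CH2:2]1`, a fluorine sits on C5, next to the methylene end C9 and the aldehyde carbon C8, and an ethoxy group sits on C6, next to the methylene end C2. As drawn, from left to right, this step is a hetero-Diels-Alder reaction of a heterodiene with an alkene. On the left stand two molecules. The first, `[CH2:9]=[C:5](F)[CH:8]=[O:1]`, is an unsaturated aldehyde in which the single bond C5-C8 links the carbon-carbon double bond C9-C5 to the carbonyl group C8-O1; the atoms O1, C8, C5 and C9 make up the heterodiene. The second, `[CH2:2]=[CH:6]OCC`, is ethyl vinyl ether, and its double bond C2-C6 is the alkene. On the right stands one molecule, `CCO[C@@H:6]1[CH2:2][CH2:9][C:5](F)=[CH:8][O:1]1`, a six-membered ring of five carbons and one oxygen. Two bonds are new: C9-C2 forms between the two methylene ends, and O1-C6 forms between the aldehyde oxygen and the ethoxy-bearing carbon. C9-C5 drops to a single bond, C8-O1 drops to a single bond and C2-C6 drops to a single bond, while C5-C8 rises to a double bond. C6 is drawn as a stereocentre and bears two oxygens. The comparison is of electronic energies in the gas phase; the geometries come from B3LYP-D3(BJ)/def2-SVP and stay the same at both levels; reaction energies are differences between the separate, relaxed molecules of the two sides. The reaction energy of this step is -33.5 kcal/mol at B3LYP-D3(BJ)/def2-SVP, -26.1 kcal/mol at B3LYP-D3(BJ)/def2-TZVP, a shift of +7.4 kcal/mol. Within the class, over 174 counted steps, the shift has its median at +7.1 kcal/mol; +6.6 kcal/mol to +7.9 kcal/mol holds eight of ten; among those counted, this step lies inside that span. For a further step in this class, the estimate of the reaction energy at B3LYP-D3(BJ)/def2-TZVP is the value at B3LYP-D3(BJ)/def2-SVP plus 7.1 kcal/mol, give or take 0.8 kcal/mol, as far as that span reaches from the median; what the margin covers is the shift's spread among the counted steps, not the error of either level. Applied to this step, the rule turns -33.5 kcal/mol into -26.4 kcal/mol (plus 7.1 kcal/mol), where B3LYP-D3(BJ)/def2-TZVP gives -26.1 kcal/mol, a gap of 0.3 kcal/mol, inside the margin.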